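The reaction `CC[C:6]#[N+:9][O-:3].C/[CH:1]=[CH:2]/[N+](=O)[O-]>>CC[C:6]1=[N:9][O:3][C@H:1](C)[C@H:2]1[N+](=O)[O-]` joins the nitrile oxide `CC[C:6]#[N+:9][O-:3]` to the alkene `C/[CH:1]=[CH:2]/[N+](=O)[O-]`. C6 of the nitrile oxide bonds to C2, and O3 bonds to C1. Two bonds form and a five-membered ring closes, with C6, N9, O3, C1 and C2 as its atoms. The C2-C1 double bond drops to a single bond, and the C6-N9 triple bond drops to a double bond. C2 carries the nitro group, C1 carries a methyl group, and C6 carries an ethyl group. In the trifluoromethyl member, the alkene `C/[CH:1]=[CH:2]/C(F)(F)F` takes the place of the nitro alkene. A trifluoromethyl group now stands on C2, and the methyl group on C1 and the ethyl group on C6 stay as drawn. The one change sits directly on an atom that gains a bond.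

The forecaster reasoned that the dipole's highest occupied orbital would interact mainly with the alkene's empty orbital. The forecaster argued that the nitro group would pull that orbital down sharply through direct conjugation with the double bond. The trifluoromethyl group was thought to act through induction and to lower the orbital much less. The forecaster expected negative character developing at C2 to spread into the nitro group, and it thought the trifluoromethyl group could offer no such delocalization. The forecaster judged the two groups alike in size at the reacting carbon and expected no offsetting penalty. The forecaster concluded that the nitro member would have the lower barrier, and it guessed a definite size for the gap.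

What follows is electronic energy at ωB97M-V/def2-TZVP on geometries from B3LYP-D3(BJ)/def2-SVP in the gas phase, with each barrier counted from the separated molecules, wherever nothing else is named. The blind forecast that the nitro member would have the lower barrier holds: the barrier in electronic energy above the separated molecules at ωB97M-V/def2-TZVP//B3LYP-D3(BJ)/def2-SVP in the gas phase for the trifluoromethyl member, 11.9 kcal/mol, is higher than that for the nitro member, 9.1 kcal/mol. On the size of the gap, the blind forecast of 3.0 kcal/mol for the gap by which the nitro member would lie below the other, both barriers taken in electronic energy above the separated molecules at ωB97M-V/def2-TZVP//B3LYP-D3(BJ)/def2-SVP in the gas phase, came out 0.2 kcal/mol too large, which counts as a hit. Stated from one member to the other, the barrier in electronic energy above the separated molecules at ωB97M-V/def2-TZVP//B3LYP-D3(BJ)/def2-SVP in the gas phase of the trifluoromethyl member lies 2.8 kcal/mol above that of the nitro member. For comparison, the barrier in electronic energy above the separated molecules at B3LYP-D3(BJ)/def2-SVP in the gas phase for the trifluoromethyl member, 7.0 kcal/mol, is higher than that for the nitro member, 4.8 kcal/mol.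

Now the transition states. In each member the reacting atoms form a ring of five atoms. The changed group stands on C2. The bond to look at next is C6-C2, with O3-C1 beside it. The optimised structures show C6-C2 at 2.24 Å and O3-C1 at 2.15 Å at the transition state of the nitro member, beside C6-C2 at 2.25 Å and O3-C1 at 2.24 Å at the transition state of the trifluoromethyl member. By bond order is meant the Wiberg bond order in the IAO basis, at B3LYP-D3(BJ)/def2-SVP. Across the two structures, the two members are about the same in the C6-C2 distance, the mean share of their change in bond order that the two forming bonds have made and the synchronicity, all at the transition state. The transition state is early in both members, and at the transition state of the nitro member, O3-C1 and C6-C2 are about equally far along. Turning to C1, the carbon with the methyl group, O3-C1 at the transition state of the trifluoromethyl member, 2.24 Å, is longer than that bond at the transition state of the nitro member, 2.15 Å. At the product end of the path, the reaction energy in electronic energy between the separate, relaxed molecules of the two sides at ωB97M-V/def2-TZVP//B3LYP-D3(BJ)/def2-SVP in the gas phase for the nitro member, -47.7 kcal/mol, is higher than that for the trifluoromethyl member, -49.8 kcal/mol.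

Does the O3-C1 distance at the transition state go along with the barrier in this pair?

In this pair the lower barrier in electronic energy above the separated molecules at ωB97M-V/def2-TZVP//B3LYP-D3(BJ)/def2-SVP in the gas phase goes with the shorter O3-C1 distance at the transition state.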